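`CCC(=O)[C:5]1=[CH:2][O:4][C:7]1(C)C>>CCC(=O)[C:5]([CH:2]=[O:4])=[C:7](C)C`

`C[C:7]1(C)[O:4][CH:2]=[C:5]1F>>C[C:7](C)=[C:5](F)[CH:2]=[O:4]`

Read from left to right, both reactions drawn here are of one class: each is a four-electron ring opening of a 2H-oxete.

One group separates the two structures: the propanoyl member carries a propanoyl group on C5, and the fluoro member carries a fluorine atom there. Each reactant is an unsaturated cyclic ether with a four-membered ring of three carbon atoms and one oxygen atom. The ring runs from C2 through O4, C7 and C5 back to C2, with a double bond between C5 and C2. C2 bears one hydrogen atom, and C7 bears two methyl groups. In both members, the ring opens as O4-C7 breaks. In the same step, O4-C2 rises to a double bond, C5-C7 rises to a double bond, and C2-C5 drops to a single bond. The varied group is attached directly to C5, an atom whose bonds to C2 and C7 both change, and C5 stands next to C7, one end of the breaking bond. Each product is an open-chain unsaturated aldehyde: C2 is the aldehyde carbon, attached to C5, and C7 carries its two methyl groups at the far end of the new carbon-carbon double bond. The product of the propanoyl member also holds the ketone carbonyl of the propanoyl group.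

Every barrier below is an electronic energy in the gas phase; both members' barriers are counted from the reactant at its lowest located minimum; the energies at both levels rest on the geometries optimised at B3LYP-D3(BJ)/def2-SVP; no lower barrier is named where the two lie within 1.0 kcal/mol.

For the propanoyl member the barrier at B3LYP/def2-SVP is 20.7 kcal/mol, for the fluoro member it is 26.2 kcal/mol; the propanoyl member's is the lower by 5.5 kcal/mol.

At B3LYP-D3(BJ)/def2-SVP the barrier is 19.7 kcal/mol for the propanoyl member and 25.7 kcal/mol for the fluoro member: the propanoyl member has the lower barrier, by 6.0 kcal/mol.

Going from B3LYP/def2-SVP to B3LYP-D3(BJ)/def2-SVP, the barrier of the propanoyl member moves by -1.0 kcal/mol, that of the fluoro member by -0.5 kcal/mol; the gap between the two, counted as the fluoro member's barrier less the propanoyl member's, changes from +5.5 kcal/mol to +6.0 kcal/mol, by 0.5 kcal/mol.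

Across 367 counted pairs of 263 reactions in this class, a gap moves by 0.2 kcal/mol in the median where a barrier moves by 0.5 kcal/mol (sizes alone), and by 0.4 kcal/mol or less in eight pairs of ten; counted over the 293 pairs whose gap is called at B3LYP/def2-SVP: the same order at B3LYP-D3(BJ)/def2-SVP in 289, the other order in none, too close to call in 4; this pair is one of those counted.

With a further pair of the class in view, carry the gap over from B3LYP/def2-SVP to B3LYP-D3(BJ)/def2-SVP unchanged and allow 0.4 kcal/mol, which covers eight cases of ten; a single barrier is another matter: its median move, 0.5 kcal/mol, is at least twice the gap's, 0.2 kcal/mol; these numbers are on the change of level alone, not on how true either level is.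

This pair's own move of the gap, 0.5 kcal/mol, lies beyond the 0.4 kcal/mol that covers eight cases of ten; and the order stands: the lower barrier is the propanoyl member's at B3LYP/def2-SVP and at B3LYP-D3(BJ)/def2-SVP.

How often such an estimate holds was counted on some computed cases of the class; for further cases it may hold less often.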